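Let us look at what sits around the reacting atoms in `C[C@@H:8](O)[C@H:2]1C[C@H:9]1[CH3:1]`. C8 carries a hydroxyl group, a methyl group and H8, and it is joined to the ring carbon C2. C9, the neighbour of C2 in the three-membered ring, carries the methyl carbon C1, and C1 holds H1. The whole step, as we have it on the board, is `C[C@@H:8](O)[C@H:2]1C[C@H:9]1[CH3:1]>>C/[C:8](O)=[CH:2]\C[CH2:9][CH3:1]`.

Let us read the changes off the drawing. C2-C9 breaks, and the ring opens. C8-H8 breaks and C1-H8 forms, so H8 ends up on C1. C1-H1 breaks and C9-H1 forms, so H1 ends up on C9. C8-C2 rises to a double bond, and the hydroxyl group stays on C8.

Now for what one would anticipate from these structures alone. The forecaster reasoned that a double hydrogen transfer through the methyl group would suffer from poor orbital alignment and a distorted saddle geometry. The forecaster guessed a figure for the barrier from that picture. It pictured H1 bridging C1 and C9 at the saddle. It assumed that the changes in C1-H1 and C9-H1 would run together. It reasoned that the ring opening and the departure of H8 should largely precede the final arrival of H1 on C9, so the path should run in two stages through its single saddle. The saddle should sit roughly midway between reactant and product.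

Now we walk the path. The level is B3LYP-D3(BJ)/def2-SVP in the gas phase and the energies are given in electronic energy, unless something else is named; a barrier is counted from the minimum at the reactant end of the path. Bond orders are Wiberg bond orders in the IAO basis. We watch H8, H1 and C2-C9, and at 6% of the stretch of the path in which the bonds change the electronic energy at B3LYP-D3(BJ)/def2-SVP in the gas phase is 51.1 kcal/mol above the minimum at the reactant end of the path, with C1-H8 at 2.09 Å (bond order 0.02), C9-H1 at 1.82 Å (0.03), C8-H8 at 1.10 Å (0.90), C2-C9 at 2.01 Å (0.79), C1-H1 at 1.12 Å (0.90).

Where does the transition state lie? The transition state comes at 45% of the stretch of the path in which the bonds change. The blind forecast that the transition state would be central holds: the several forming and breaking bonds have made 41% of their change in bond order at the transition state, on average: by that measure (under 40% early, over 60% late) it is central; where it lies on the way, in per cent of the stretch, is another measure. As for the course of the path, the blind forecast that the path would run in two stages does not hold: the path has a single stage.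

How high is the saddle? The calculation gives a barrier in electronic energy above the minimum at the reactant end of the path at ωB97M-V/def2-TZVP//B3LYP-D3(BJ)/def2-SVP in the gas phase that comes to 97.6 kcal/mol. Beside it stands a barrier in electronic energy above the minimum at the reactant end of the path at B3LYP-D3(BJ)/def2-SVP in the gas phase that comes to 90.8 kcal/mol. The blind forecast of 60.0 kcal/mol for the barrier in electronic energy above the minimum at the reactant end of the path at B3LYP-D3(BJ)/def2-SVP in the gas phase was 30.8 kcal/mol too low.

What sequence do the bonds take? Along the path C8-H8 lags behind C2-C9, and along the path C8-H8 and C1-H8 change together. Turning to C1-H1 and C9-H1, the blind forecast that the two bonds would change together along the path is left without a verdict here.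

We look once more at C9-H1 and C8-H8, and at 52% of the stretch of the path in which the bonds change the electronic energy at B3LYP-D3(BJ)/def2-SVP in the gas phase is 88.8 kcal/mol above the minimum at the reactant end of the path, with C1-H8 at 1.86 Å (bond order 0.20), C9-H1 at 1.20 Å (0.65), C8-H8 at 1.19 Å (0.72), C2-C9 at 2.17 Å (0.26), C1-H1 at 1.51 Å (0.25). The blind forecast that the departure of H8 would largely precede the arrival of H1 on C9 does not hold: here C9-H1 is mostly formed while C8-H8 is still mostly intact.

The point at 52% of that stretch is not the path's end: its energy stands 100.7 kcal/mol above the minimum at the product end of the path. The step has a reaction energy of -11.9 kcal/mol in electronic energy between the minima at the two ends of the path at B3LYP-D3(BJ)/def2-SVP in the gas phase.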